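Student: What happens, atom by atom, when `C/C(=C\N)N=O` gives up a molecule of hydrogen, and how high is the hill?

Tutor: Start with the drawing, `O=N/[C:9](=[CH:7]/[NH2:4])[CH3:1]`. C9 is the middle of the molecule. It carries the nitroso group, it carries the methyl carbon C1, and it is doubly bonded to C7. C7 in turn carries the amino nitrogen N4. One of the methyl hydrogens is H1, and one of the amino hydrogens is H4. The products are `[H]/[N:4]=[CH:7]\[C:9](=[CH2:1])N=O` and `[H][H]`, so the list of changes can be read straight off. C1-H1 breaks and N4-H4 breaks, while H1-H4 forms. In the chain between them, C1-C9 rises to a double bond, C9-C7 drops to a single bond, and N4-C7 rises to a double bond. At the transition state the reacting atoms make a ring of six atoms: C1, C9, C7, N4, H4 and H1.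

Now to what somebody with only these drawings would say. The forecaster pictured the whole shift as one cyclic movement of electrons, and it expected a single saddle with no intermediate. The forecaster thought the bond from nitrogen to H4 the weaker and more polarizable of the two that break, a premise that is probably mistaken: compared with the allylic C1-H1, this bond is more polar rather than more polarizable, and need not be weaker. It reasoned that this bond should therefore loosen ahead of the others, and that the two hydrogens would join only when both old bonds were stretched. On the height, the forecaster argued that two sigma bonds must be given up while the new one would be only partly made at the saddle. It expected nitrogen at one end of the chain to ease the cost a little compared with an all-carbon chain. The saddle itself should lie midway between the two ends.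

Let us walk the path. Two conventions are needed: what follows is electronic energy at B3LYP-D3(BJ)/def2-SVP in the gas phase wherever nothing else is named, with each barrier counted from the minimum at the reactant end of the path, and by bond order is meant the Wiberg bond order in the IAO basis.

Look at the three bonds to hydrogen near the start of the stretch: 5% into the stretch of the path in which the bonds change, the electronic energy at B3LYP-D3(BJ)/def2-SVP in the gas phase stands at 44.8 kcal/mol above the minimum at the reactant end of the path; H1-H4 is 1.46 Å long (bond order 0.06), C1-H1 is 1.21 Å long (0.88), N4-H4 is 1.16 Å long (0.82).

Next, keep your eye on the same three distances and ask where the top is. The transition state lies at 44% of the stretch of the path in which the bonds change. At that top the calculation gives a barrier in electronic energy above the minimum at the reactant end of the path at B3LYP-D3(BJ)/def2-SVP in the gas phase that comes to 82.6 kcal/mol. A second level on the same geometry returns a barrier in electronic energy above the minimum at the reactant end of the path at ωB97M-V/def2-TZVP//B3LYP-D3(BJ)/def2-SVP in the gas phase that comes to 85.6 kcal/mol. Set against the height, the blind forecast of 48.0 kcal/mol for the barrier in electronic energy above the minimum at the reactant end of the path at B3LYP-D3(BJ)/def2-SVP in the gas phase lies 34.6 kcal/mol under the calculated value.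

Regarding the place of the saddle, the blind forecast that the transition state would be central does not hold: judged by how far the bond changes have come, the transition state is late.

How do the three bonds to hydrogen stand relative to each other along the way? N4-H4 is half changed at 33% of the stretch of the path in which the bonds change, and C1-H1 is half changed at 36% of that stretch. For the new bond, H1-H4 is half changed at 39% of that stretch. On the sequence: the blind forecast that N4-H4 would change before H1-H4 along the path has the numbers leaning its way: they put N4-H4 ahead, though not by enough on every measure for a firm call.

Go on now to the product end and see what remains between the hydrogen molecule and the chain it has left: 96% into the stretch of the path in which the bonds change, the electronic energy at B3LYP-D3(BJ)/def2-SVP in the gas phase stands at 67.8 kcal/mol above the minimum at the reactant end of the path; H1-H4 is 0.79 Å long (bond order 0.92), C1-H1 is 2.07 Å long (0.06), N4-H4 is 2.07 Å long (0.04).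

The blind forecast that the path would run in one stage holds: the path runs in one stage.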